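`CC(C)(C)[C:5]1=[C:1](Cl)[CH2:4][N:7]=[N:9][CH2:3]1`

As drawn, a chlorine atom sits on C1 and a tert-butyl group on C5, and these two ring carbons are the neighbours of the methylene carbons C4 and C3, which carry the nitrogen atoms N7 and N9: `CC(C)(C)[C:5]1=[C:1](Cl)[CH2:4][N:7]=[N:9][CH2:3]1>>CC(C)(C)[C:5]([C:1](Cl)=[CH2:4])=[CH2:3].[N:7]#[N:9]`. As drawn, from left to right, this step is a retro-Diels-Alder loss of dinitrogen from a 3,6-dihydropyridazine to a diene. On the left stands one molecule, `CC(C)(C)[C:5]1=[C:1](Cl)[CH2:4][N:7]=[N:9][CH2:3]1`, a six-membered ring of four carbon atoms and two nitrogen atoms, with one double bond between C1 and C5 and another between N7 and N9. On the right stand two molecules, the open-chain diene `[CH2:4]=[C:1](Cl)[C:5](=[CH2:3])C(C)(C)C` and dinitrogen, `[N:7]#[N:9]`. Two bonds break, C4-N7 and C3-N9, and the nitrogen pair, which carries no substituent, is set free as the second product. C4-C1 rises to a double bond, and C5-C3 rises to a double bond. C1-C5 drops to a single bond and becomes the link between the two halves of the diene, with C4 and C3 as its methylene ends. N9-N7 rises to a triple bond. Both levels are run on one set of geometries, from B3LYP-D3(BJ)/def2-SVP; the comparison is of electronic energies in the gas phase; each reaction energy is taken between the separate, relaxed molecules of the two sides. For this step the calculation gives a reaction energy of -36.8 kcal/mol at M06-2X/def2-TZVP and of -36.0 kcal/mol at ωB97M-V/def2-TZVP; that is a shift of +0.8 kcal/mol. In this class, with 345 steps counted, the shift has its median at +1.1 kcal/mol; +0.6 kcal/mol to +1.8 kcal/mol holds eight of ten; this step is among those counted and lies inside that span. On a further step of the class, add 1.1 kcal/mol to the value at M06-2X/def2-TZVP, and the result estimates that step's reaction energy at ωB97M-V/def2-TZVP; 0.7 kcal/mol is the margin (how far that span reaches from its median); what the margin covers is the shift's spread among the counted steps, not the error of either level. Applied to this step, the rule turns -36.8 kcal/mol into -35.7 kcal/mol (plus 1.1 kcal/mol); the calculation at ωB97M-V/def2-TZVP has -36.0 kcal/mol, 0.3 kcal/mol away, inside the margin.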